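The bonds we have to make in `C[C:7]([CH:6]=[CH2:9])=[CH2:5].C1CC[C:1](=[S:4])C1>>C[C:7]1=[CH:6][CH2:9][S:4][C:1]2(CCCC2)[CH2:5]1` are C5-C1 and C9-S4. Let us read the labels on the board. C5 and C9 are the two ends of the diene chain, C1 is the ring carbon that carries the sulfur, and S4 is that sulfur. C1-S4 drops to a single bond, C5-C7 drops to a single bond and C6-C9 drops to a single bond, while C7-C6 rises to a double bond. The new ring in the product has six atoms: C1, S4, C9, C6, C7 and C5. The step drawn here, read from left to right, is a hetero-Diels-Alder reaction of a diene with a thiocarbonyl compound.

The saddle point and the minima on both sides were optimised at B3LYP-D3(BJ)/def2-SVP, and every other level here is a single point on those geometries. What do we want to know? How high is the saddle point at that level, how high is it at each of the others, and how far apart do those numbers stand?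

For the board, unless the sentence names something else, read every energy as electronic energy at B3LYP-D3(BJ)/def2-SVP in the gas phase and every barrier as measured from the separated molecules. We begin with a barrier of 9.9 kcal/mol at B3LYP-D3(BJ)/def2-SVP in the gas phase, in electronic energy, above the separated molecules. Another basis set on the same functional brings a barrier of 13.1 kcal/mol at B3LYP-D3(BJ)/def2-TZVP//B3LYP-D3(BJ)/def2-SVP in the gas phase, in electronic energy, above the separated molecules. A second functional on that basis set brings a barrier of 11.2 kcal/mol at PBE0-D3(BJ)/def2-TZVP//B3LYP-D3(BJ)/def2-SVP in the gas phase, in electronic energy, above the separated molecules. A third functional, on the basis set we began with, brings a barrier of 14.9 kcal/mol at ωB97X-D/def2-SVP//B3LYP-D3(BJ)/def2-SVP in the gas phase, in electronic energy, above the separated molecules.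

Now we turn to the product end of the step, level by level, in the same order. We begin this column with a -37.7 kcal/mol reaction energy at B3LYP-D3(BJ)/def2-SVP in the gas phase, in electronic energy, between the separate, relaxed molecules of the two sides. Beneath it we write a -31.5 kcal/mol reaction energy at B3LYP-D3(BJ)/def2-TZVP//B3LYP-D3(BJ)/def2-SVP in the gas phase, in electronic energy, between the separate, relaxed molecules of the two sides. The next entry is a -42.1 kcal/mol reaction energy at PBE0-D3(BJ)/def2-TZVP//B3LYP-D3(BJ)/def2-SVP in the gas phase, in electronic energy, between the separate, relaxed molecules of the two sides. The column closes with a -42.8 kcal/mol reaction energy at ωB97X-D/def2-SVP//B3LYP-D3(BJ)/def2-SVP in the gas phase, in electronic energy, between the separate, relaxed molecules of the two sides.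

That leaves the saddle point again, with each single point set against the level of the geometry. For the other basis set, from B3LYP-D3(BJ)/def2-SVP to B3LYP-D3(BJ)/def2-TZVP//B3LYP-D3(BJ)/def2-SVP the barrier, counted from the separated molecules, rises by 3.2 kcal/mol; both barriers are in electronic energy in the gas phase. For the second functional, from B3LYP-D3(BJ)/def2-SVP to PBE0-D3(BJ)/def2-TZVP//B3LYP-D3(BJ)/def2-SVP the barrier, counted from the separated molecules, rises by 1.3 kcal/mol; both barriers are in electronic energy in the gas phase. And for the third functional, from B3LYP-D3(BJ)/def2-SVP to ωB97X-D/def2-SVP//B3LYP-D3(BJ)/def2-SVP the barrier, counted from the separated molecules, rises by 5.0 kcal/mol; both barriers are in electronic energy in the gas phase.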